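Let us put the whole step on the board: `COC(=O)[C:4]1=[CH:7][CH:12]=[C:2](C)[CH2:5][CH2:10]1.[CH2:13]=[CH2:3]>>COC(=O)[c:4]1[cH:7][cH:12][c:2](C)[cH:5][cH:10]1.[CH3:13][CH3:3]`. We read the left-hand ring first. It has six atoms, and two neighbouring ring carbons are methylene carbons. C5 carries H5 and stands next to C2, which bears the methyl group. C10 carries H10 and stands next to C4, which bears the methyl ester group. C4 and C2 sit across the ring from each other, and each holds one end of a ring double bond, with C7 and C12 between them. The partner is ethene, C13 doubly bonded to C3, with nothing on it but hydrogens.

As drawn, from left to right, this step is a transfer of two hydrogens from a dihydroarene to an alkene, drawn as one step.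

Now we go bond by bond. H5-C5 breaks and C10-H10 breaks. H5-C13 forms and H10-C3 forms. On the right-hand side the ring carries the same two groups, and C13-C3 drops to a single bond in the ethane.

So we know the two ends. What lies between them? How high is the saddle point on the way from one end to the other? And when one of us says "the barrier", which number do we mean, given that one saddle point can be quoted in several ways?

Before any height goes on the board, we fix our convention: energies are given in electronic energy at ωB97M-V/def2-TZVP//B3LYP-D3(BJ)/def2-SVP in the gas phase and a barrier is counted from the separated molecules, unless something else is named. On that footing, the calculation finds a barrier of 33.5 kcal/mol at ωB97M-V/def2-TZVP//B3LYP-D3(BJ)/def2-SVP in the gas phase, in electronic energy, above the separated molecules.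

That is one number for this saddle point, and the same structures carry others. Keeping the structures of the saddle point and of the minima on both sides as B3LYP-D3(BJ)/def2-SVP gave them, the barrier in electronic energy above the separated molecules in the gas phase is 22.7 kcal/mol at B3LYP-D3(BJ)/def2-SVP, 26.7 kcal/mol at B3LYP-D3(BJ)/def2-TZVP, 22.4 kcal/mol at PBE0-D3(BJ)/def2-TZVP, 27.0 kcal/mol at ωB97X-D/def2-SVP and 33.5 kcal/mol at ωB97M-V/def2-TZVP.

Each of these values can also be read against the level that supplied the structures, so we take the comparisons one at a time. With B3LYP-D3(BJ)/def2-SVP as the reference, B3LYP-D3(BJ)/def2-TZVP//B3LYP-D3(BJ)/def2-SVP gives a barrier, counted from the separated molecules, that is 4.0 kcal/mol higher, in electronic energy in the gas phase. Next, with B3LYP-D3(BJ)/def2-SVP as the reference, PBE0-D3(BJ)/def2-TZVP//B3LYP-D3(BJ)/def2-SVP moves the barrier, counted from the separated molecules, by no more than 0.3 kcal/mol, in electronic energy in the gas phase: the two values count as about the same. And for the third comparison, with B3LYP-D3(BJ)/def2-SVP as the reference, ωB97X-D/def2-SVP//B3LYP-D3(BJ)/def2-SVP gives a barrier, counted from the separated molecules, that is 4.3 kcal/mol higher, in electronic energy in the gas phase.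

Where does the step lead? The path ends with a -38.1 kcal/mol reaction energy at ωB97M-V/def2-TZVP//B3LYP-D3(BJ)/def2-SVP in the gas phase, in electronic energy, between the minima at the two ends of the path. We also note a -40.9 kcal/mol reaction energy at B3LYP-D3(BJ)/def2-SVP in the gas phase, in electronic energy, between the minima at the two ends of the path.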